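`CC(C)/[CH:9]=[S+:4]/[O-:5].Fc1cccc([CH:2]=[CH2:3])c1>>CC(C)[C@H:9]1[S:4][O:5][C@H:2](c2cccc(F)c2)[CH2:3]1`

`CC(C)/[CH:9]=[S+:4]/[O-:5].C1CC([CH:2]=[CH2:3])C1>>CC(C)[C@@H:9]1[S:4][O:5][C@@H:2](C2CCC2)[CH2:3]1`

Read from left to right, both reactions drawn here are of one class: each is a 1,3-dipolar cycloaddition of a sulfine (a thiocarbonyl oxide) to an alkene.

The single change between the two structures is the group on C2: a 3-fluorophenyl ring in the 3-fluorophenyl member, a cyclobutyl ring in the cyclobutyl member. In the 3-fluorophenyl member, a benzene ring is joined to C2 through one ring carbon, and its fluorine stands on a carbon meta to that point of attachment. In the cyclobutyl member, a four-membered ring of carbon atoms is joined to C2 through one ring carbon.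

The other partner is the same in both members, a sulfine. Its C9 carries an isopropyl group and one hydrogen and is drawn with a double bond to S4. S4 bears a positive formal charge and is joined to O5, which bears a negative one. The alkene of each member has a double bond between C2 and the terminal methylene carbon C3.

In both members, two bonds form: C9-C3 and O5-C2. C9-S4 drops to a single bond, C3-C2 drops to a single bond, and no bond breaks as drawn. The varied group therefore sits directly on an atom of the new O5-C2 bond. Each product is a five-membered ring without formal charges, running from S4 through O5, C2, C3 and C9 back to S4. It carries the isopropyl group on C9 and the member's own group on C2, and both of these ring carbons are stereocentres as drawn.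

Two barriers that lie 1.0 kcal/mol or less apart count as too close to call; the two barriers have one kind of zero: the separated molecules; every barrier below is computed at B3LYP-D3(BJ)/def2-SVP in the gas phase; both kinds of energy rest on the geometries computed at B3LYP-D3(BJ)/def2-SVP, and the harmonic frequencies are computed there too; the free energies are for 298.15 K, each molecule taken as an ideal gas at 1 atm; the free energy, unlike the electronic energy, counts that two separate molecules give up free motion to reach one saddle point. The members are compared by their exo transition states, and the endo ones are left out.

The barriers in electronic energy are 6.1 kcal/mol for the 3-fluorophenyl member and 7.3 kcal/mol for the cyclobutyl member; between the two lies a gap of 1.2 kcal/mol, the 3-fluorophenyl member being the lower.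

In free energy one finds a barrier of 20.4 kcal/mol for the 3-fluorophenyl member and of 21.5 kcal/mol for the cyclobutyl member; the gap is 1.1 kcal/mol, and the lower barrier is the 3-fluorophenyl member's.

The 3-fluorophenyl member's barrier moves by +14.3 kcal/mol from electronic energy to free energy, the cyclobutyl member's by +14.2 kcal/mol; the cyclobutyl member's barrier less the 3-fluorophenyl member's makes a gap of +1.2 kcal/mol before the change and of +1.1 kcal/mol after, a move of 0.1 kcal/mol.

For the 436 pairs counted in this class, which 356 reactions make up, 14.8 kcal/mol is the median size of a barrier's move and 0.4 kcal/mol that of a gap's; eight of ten gaps move by 0.8 kcal/mol or less; among the 297 pairs with a called gap in electronic energy the order is the same in free energy for 245, the other way round for none and too close to call for 52; the count holds this pair too.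

For a further pair of this class, carry the gap over from electronic energy to free energy unchanged and allow 0.8 kcal/mol, which covers eight cases of ten; the barriers themselves move at least twice as far: 14.8 kcal/mol in the median against 0.4 kcal/mol; these numbers are on the change of the kind of energy alone, not on how true the harmonic treatment is.

The gap of this pair moves by 0.1 kcal/mol, which lies within the 0.8 kcal/mol of eight in ten; and the order stands: the lower barrier is the 3-fluorophenyl member's in electronic energy and in free energy.

How often such an estimate holds was counted on some computed cases of the class; for further cases it may hold less often.

Oxidised sulfur needs a larger basis than def2-SVP. Outside that comparison, on the same geometries, the more reliable ωB97M-V/def2-TZVP gives electronic barriers of 17.6 kcal/mol for the 3-fluorophenyl member and 18.2 kcal/mol for the cyclobutyl member.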